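`CC(C)(C)[C:9](=O)[O:3]/[C:2](C)=[CH:5]\[C:1](C(F)(F)F)=[O:7]>>CC(C)(C)[C:9](=O)[O:7]/[C:1](C(F)(F)F)=[CH:5]\[C:2](C)=[O:3]`

`C/[C:2](=[CH:5]/[C:1](C(F)(F)F)=[O:7])[O:3][C:9](=O)c1cccc(Cl)c1>>C[C:2](/[CH:5]=[C:1](/C(F)(F)F)[O:7][C:9](=O)c1cccc(Cl)c1)=[O:3]`

Read from left to right, both reactions drawn here are of one class: each is a 1,5-shift of an acyl group between the two oxygens of an enol ester of a 1,3-dicarbonyl compound.

The single change between the two structures is the group on C9: a tert-butyl group in the tert-butyl member, a 3-chlorophenyl group in the 3-chlorophenyl member. C9 is itself a reacting atom, the carbonyl carbon of the acyl group, and the changed group is bonded directly to it. In the 3-chlorophenyl member, the chlorine stands further off from the reacting atoms, at the third ring position counted from the ring carbon bonded to C9. The rest of the two reactants is identical. C2 bears a methyl group and O3 and is double-bonded to C5, a carbon with one hydrogen. C5 is bonded to C1, the carbonyl carbon that bears O7 and a trifluoromethyl group. O3 links C2 to C9. In both reactions, the new bond O7-C9 forms and the bond O3-C9 breaks. In the same step, C2-O3 rises to a double bond, C5-C2 drops to a single bond, C1-C5 rises to a double bond and O7-C1 drops to a single bond. Each product is again an enol ester, now with the acyl group on O7. C1 carries O7 and the trifluoromethyl group and is double-bonded to C5, while C2, with its methyl group, is a ketone carbon double-bonded to O3.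

The numbers compared are electronic energies in the gas phase; either member's barrier starts from the reactant at its lowest located minimum; which barrier is the lower is said only for gaps over 1.0 kcal/mol; the energies at both levels rest on the geometries optimised at B3LYP-D3(BJ)/def2-SVP. For the tert-butyl member the barrier at B3LYP/def2-SVP is 12.8 kcal/mol, for the 3-chlorophenyl member it is 16.2 kcal/mol; between the two lies a gap of 3.4 kcal/mol, the tert-butyl member being the lower. The tert-butyl member's barrier stands at 12.2 kcal/mol and the 3-chlorophenyl member's at 15.8 kcal/mol at B3LYP-D3(BJ)/def2-SVP, a gap of 3.6 kcal/mol with the tert-butyl member as the lower. Going from B3LYP/def2-SVP to B3LYP-D3(BJ)/def2-SVP, the barrier of the tert-butyl member moves by -0.6 kcal/mol, that of the 3-chlorophenyl member by -0.4 kcal/mol; the gap, the 3-chlorophenyl member's barrier less the tert-butyl member's, goes from +3.4 kcal/mol to +3.6 kcal/mol: a move of 0.2 kcal/mol. Across 311 counted pairs of 235 reactions in this class, a single barrier moves by a median of 0.6 kcal/mol, the gap of a pair by a median of 0.2 kcal/mol, signs left aside; eight of ten gaps keep within 1.0 kcal/mol; the order that is called at B3LYP/def2-SVP, in 179 pairs, stands at B3LYP-D3(BJ)/def2-SVP in 159, is turned round in none and is too close to call in 20; this pair is among those counted. When a further pair of the class is taken up, the gap at B3LYP/def2-SVP carries over to B3LYP-D3(BJ)/def2-SVP as it is, within 1.0 kcal/mol in eight cases of ten; a single barrier is another matter: its median move, 0.6 kcal/mol, is at least twice the gap's, 0.2 kcal/mol; these numbers leave aside how near either level comes to the truth. Worked on this pair: a move of 0.2 kcal/mol, within the 1.0 kcal/mol that eight of ten keep; and the order stands: the lower barrier is the tert-butyl member's at B3LYP/def2-SVP and at B3LYP-D3(BJ)/def2-SVP.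

How often such an estimate holds was counted on some computed cases of the class; for further cases it may hold less often.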